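The problem as set: the reactant `[H]/N=C(\N)NC(=O)C(C)O` is drawn giving carbon monoxide and a guanidine that carries the hydroxyethyl group on nitrogen, `[H]/[N:2]=[C:7](\N)[NH:5][C:8](=[O:3])[CH:9](C)O>>[O+:3]#[C-:8].[H]/[N:5]=[C:7](\N)[NH:2][CH:9](C)O`. How high is the barrier of this step, and what is its reaction energy? On the convention of the answer: barriers are counted from the reactant as the data set optimised it on its own; unless something else is named they are given in electronic energy, in the gas phase, at B3LYP-D3/TZVP. Bond orders and charges are ours, at B3LYP-D3(BJ)/def2-SVP on the geometries of the RGD1 data set; the energies are that set's own, at B3LYP-D3/TZVP; the set assigned the saddle point to this reaction with a trained classifier, and it reports no path followed from it at a DFT level.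

The solution begins with the drawn structures. In the reactant the carbonyl carbon C8 sits between the nitrogen N5 and the carbon C9, and C9 bears a methyl group and a hydroxyl group. N5 is bonded to the central carbon C7, which is drawn with a double bond to N2. In the products C8 and O3 are alone as carbon monoxide. Two bonds break, C9-C8 and N5-C8. One bond forms, C9-N2. In the drawings C8-O3 rises from a double to a triple bond, and the double bond of the guanidine changes sides: C7-N2 drops to a single bond, and N5-C7 rises to a double bond. The reacting atoms C9, C8, N5, C7 and N2 make a ring of five.

What would one expect for the height of the barrier? The forecaster reasoned that reorganising three bonds at once in a closed five-atom ring should be costly. It reasoned that a carbon-carbon single bond would have to be given up along with the stabilisation of the amide unit. On the other side, the forecaster thought that C9 would look like an incipient cation, and that the hydroxyl and methyl groups should stabilise it. The forecaster argued that the guanidine nitrogen would readily take up the migrating carbon, and that a very stable small leaving molecule should keep the cost down. It expected these helpers to moderate a barrier that would otherwise be very high.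

The calculation gives a barrier of 90.1 kcal/mol in electronic energy at B3LYP-D3/TZVP in the gas phase (above the reactant as the data set optimised it on its own). On the height of the barrier: the blind forecast of 58.0 kcal/mol for the barrier in electronic energy at B3LYP-D3/TZVP in the gas phase (above the reactant as the data set optimised it on its own) lies 32.1 kcal/mol under the calculated value. Between the two sides the calculation gives a reaction energy in electronic energy at B3LYP-D3/TZVP in the gas phase (between the molecules of the two sides, each as the data set optimised it on its own) that comes to 20.9 kcal/mol. For the way back it gives a reverse barrier in electronic energy at B3LYP-D3/TZVP in the gas phase (above the separate products, each as the data set optimised it on its own) that comes to 69.1 kcal/mol.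

What does the saddle point look like? The forecaster pictured an early, cation-like arrangement, and it expected C9 to be closer to the carbon it leaves than to the nitrogen it reaches. The breaking bond should then be stretched, and the forming contact should be longer still.

The calculated geometry has C9-N2 at 2.31 Å and C9-C8 at 2.62 Å and N5-C8 at 1.45 Å at the transition state. On the forming bond: the forecast of 2.15 Å for C9-N2 is 0.16 Å shorter than the calculated value. On the breaking carbon-carbon bond: the forecast of 2.05 Å for C9-C8 is 0.57 Å shorter than the calculated value.

How far has each bond changed at that geometry? A word on the measures used: charges are IAO charges and bond orders are Wiberg bond orders in the IAO basis, at B3LYP-D3(BJ)/def2-SVP on the data set's geometries. On the two breaking bonds: C9-C8 has made 76% of its change in bond order at the transition state, and N5-C8 has made 11% of its change in bond order. The carbonyl carbon keeps its hold on nitrogen in this picture, because the bond order of N5-C8 at the transition state, 1.02, is larger than that of C9-C8, 0.23. On the forming bond: C9-N2 has made 24% of its change in bond order at the transition state. The migrating carbon carries 0.25 e on C9, and the nitrogen that receives it carries -0.53 e on N2. For the three bonds as a group, the calculation gives a synchronicity of 0.47 at the transition state, and the transition state is early.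

The answer: a barrier of 90.1 kcal/mol in electronic energy at B3LYP-D3/TZVP in the gas phase (above the reactant as the data set optimised it on its own); a reaction energy of 20.9 kcal/mol in electronic energy at B3LYP-D3/TZVP in the gas phase (between the molecules of the two sides, each as the data set optimised it on its own).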